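Question: for the addition of `CC#[N+][O-]` to `C=Cc1cccnc1`, giving `CC1=NO[C@H](c2cccnc2)C1`, how high is the barrier, and how does the number move when the level of theory is changed while the geometries are kept?

Answer. Start with the structures as drawn. In `C[C:5]#[N+:8][O-:7]` the carbon C5 carries a methyl group and is joined by a triple bond to N8, which bears a formal positive charge. N8 in turn holds O7, which bears the formal negative charge. In `c1cncc([CH:2]=[CH2:3])c1` the alkene consists of C2 and C3. C2 carries one hydrogen and the pyridine ring, attached through a ring carbon that is meta to the ring nitrogen. C3 is an unsubstituted methylene end.

The labelled reaction is `C[C:5]#[N+:8][O-:7].c1cncc([CH:2]=[CH2:3])c1>>C[C:5]1=[N:8][O:7][C@H:2](c2cccnc2)[CH2:3]1`. Two new bonds appear in the product. C5-C3 forms, linking the methyl-bearing carbon to the methylene end. O7-C2 forms, linking the oxygen to the carbon that holds the pyridine ring. As drawn, C5-N8 goes from a triple to a double bond, and C3-C2 drops to a single bond. C2 becomes a stereocentre in the product. At the saddle point the reacting atoms C5, N8, O7, C2 and C3 form a ring of five atoms.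

Three things are open. How high is the climb from the two molecules to this saddle point? What does the reaction energy come to? And by how much does each answer move from one level to another?

The convention comes before any energy: barriers are counted from the separated molecules; unless something else is named they are given in electronic energy, in the gas phase, at B3LYP-D3(BJ)/def2-SVP. All stationary points were optimised at B3LYP-D3(BJ)/def2-SVP, and every other level is a single point on those structures.

At the geometry's own level the calculation gives a barrier in electronic energy above the separated molecules at B3LYP-D3(BJ)/def2-SVP in the gas phase that comes to 8.0 kcal/mol. For the whole step it gives a reaction energy in electronic energy between the separate, relaxed molecules of the two sides at B3LYP-D3(BJ)/def2-SVP in the gas phase that comes to -40.8 kcal/mol.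

Now the other levels, one after another. The next calculation gives a barrier in electronic energy above the separated molecules at PBE0-D3(BJ)/def2-TZVP//B3LYP-D3(BJ)/def2-SVP in the gas phase that comes to 9.9 kcal/mol. Set against the starting level, in electronic energy in the gas phase, the change from B3LYP-D3(BJ)/def2-SVP to PBE0-D3(BJ)/def2-TZVP//B3LYP-D3(BJ)/def2-SVP raises the barrier, counted from the separated molecules, by 1.8 kcal/mol. The same calculation gives a reaction energy in electronic energy between the separate, relaxed molecules of the two sides at PBE0-D3(BJ)/def2-TZVP//B3LYP-D3(BJ)/def2-SVP in the gas phase that comes to -45.3 kcal/mol.

Then come the two levels of the remaining family of names. One of them gives a barrier in electronic energy above the separated molecules at ωB97M-V/def2-SVP//B3LYP-D3(BJ)/def2-SVP in the gas phase that comes to 10.7 kcal/mol. As for its shift, in electronic energy in the gas phase, the change from B3LYP-D3(BJ)/def2-SVP to ωB97M-V/def2-SVP//B3LYP-D3(BJ)/def2-SVP raises the barrier, counted from the separated molecules, by 2.7 kcal/mol. For the whole step it gives a reaction energy in electronic energy between the separate, relaxed molecules of the two sides at ωB97M-V/def2-SVP//B3LYP-D3(BJ)/def2-SVP in the gas phase that comes to -51.9 kcal/mol.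

The remaining calculation gives a barrier in electronic energy above the separated molecules at ωB97X-D/def2-TZVP//B3LYP-D3(BJ)/def2-SVP in the gas phase that comes to 14.2 kcal/mol. Its companion value is a reaction energy in electronic energy between the separate, relaxed molecules of the two sides at ωB97X-D/def2-TZVP//B3LYP-D3(BJ)/def2-SVP in the gas phase that comes to -43.8 kcal/mol. As for the shift, in electronic energy in the gas phase, the change from B3LYP-D3(BJ)/def2-SVP to ωB97X-D/def2-TZVP//B3LYP-D3(BJ)/def2-SVP raises the barrier, counted from the separated molecules, by 6.2 kcal/mol.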